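For the step `COC(=O)[C@H]1[C@H](OC)[C@H:4]2[CH:9]=[N:6][C@@H:1]1[N:7]=[N:8]2>>COC(=O)[C@H]1[C@H](OC)[CH:4]=[CH:9][N:6]=[CH:1]1.[N:8]#[N:7]`, how high is the barrier, how long are the two breaking bonds at the transition state, and where on the path does that transition state stand?

The forecaster reasoned straight away that the step should be strongly exothermic because the departing dinitrogen would be an extraordinarily stable molecule and the remaining ring would gain a conjugated diene system.

As drawn, from left to right, this step is a retro-Diels-Alder loss of dinitrogen from the bridged adduct of an azine and an alkene or allene.

In the reactant, C4 and C1 are the two bridgeheads of a bicyclic skeleton with three bridges of two atoms each. One bridge is the azo unit, with N8 on C4, N7 on C1 and a double bond between the two nitrogens. The second bridge is the imine, with C9 on C4, N6 on C1 and a double bond between C9 and N6. The third bridge consists of two saturated carbons: the one bound to C1 bears the ester group, and the one bound to C4 bears the methoxy group. Two bonds break, C4-N8 and N7-C1. The two nitrogens leave as dinitrogen, and a six-membered ring stays behind. In the drawn products, N8-N7 rises to a triple bond, C4-C9 and C1-N6 each rise to a double bond, and N6-C9 drops to a single bond.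

From there the forecaster inferred that a step this exothermic should pass through an early transition state. It reasoned that the breaking bonds would then be stretched beyond their reactant lengths and would stay short of full cleavage. The forecaster expected the methoxy group next to C4 to help that carbon release its nitrogen, so C4-N8 should end up stretched somewhat beyond N7-C1. The forecaster argued that the unsaturated bridge staying behind should lower the barrier, since developing diene conjugation would stabilise the transition state. It judged that the imine bridge would play that role.

The energy of the climb comes first, with its convention: unless the sentence names something else, read every energy as electronic energy at ωB97M-V/def2-TZVP on geometries from B3LYP-D3(BJ)/def2-SVP in the gas phase and every barrier as measured from the minimum at the reactant end of the path. For the climb itself the calculation gives a 10.3 kcal/mol barrier at ωB97M-V/def2-TZVP//B3LYP-D3(BJ)/def2-SVP in the gas phase, in electronic energy, above the minimum at the reactant end of the path. The blind forecast of 26.0 kcal/mol for the barrier in electronic energy above the minimum at the reactant end of the path at ωB97M-V/def2-TZVP//B3LYP-D3(BJ)/def2-SVP in the gas phase turned out 15.7 kcal/mol too high. The energy change over the whole step comes to a -34.1 kcal/mol reaction energy at ωB97M-V/def2-TZVP//B3LYP-D3(BJ)/def2-SVP in the gas phase, in electronic energy, between the minima at the two ends of the path.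

Now the two bonds that break. The optimised reactant has C4-N8 measuring 1.52 Å at the reactant end of the path. Further on stands C4-N8 measuring 1.85 Å at the transition state. The forecast of 2.15 Å for C4-N8 turned out 0.30 Å too long. On the other side of the azo bridge, the reactant has N7-C1 measuring 1.51 Å at the reactant end of the path. The saddle point has N7-C1 measuring 1.79 Å at the transition state. The forecast of 2.05 Å for N7-C1 turned out 0.26 Å too long. N7-C1 at the transition state, 1.79 Å, is shorter than C4-N8, 1.85 Å.

Along the path the bonds change in one stage. Next comes the bonding at the saddle point: by bond order is meant the Wiberg bond order in the IAO basis, by charge the IAO charge, at B3LYP-D3(BJ)/def2-SVP. Inside the leaving unit the calculation has N8-N7 with a bond order of 2.34 at the transition state. In the ring that stays, the same structure carries C4-C9 with a bond order of 1.25, C1-N6 with a bond order of 1.27 and N6-C9 with a bond order of 1.58. The two nitrogens of the azo unit start with N8 with a charge of -0.08 e at the reactant end of the path and N7 with a charge of -0.11 e. The saddle point assigns them N8 with a charge of -0.04 e at the transition state and N7 with a charge of -0.07 e.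

Back to the two breaking bonds: the bond order of C4-N8 at the transition state, 0.56, and that of N7-C1, 0.60, are about the same. C4-N8 has covered 40% of the way to its product bond order at the transition state, and N7-C1 has covered 36% of the way to its product bond order. At the transition state, C4-N8 and N7-C1 are about equally far along. The two breaking bonds have made 38% of their change in bond order on average at the transition state. The blind forecast that the transition state would be early holds: this is an early transition state.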